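What did the forecaster have to go on? Only the two drawn molecules, the list of bonds that change, and the question; no length, no energy and no charge from any calculation. To name the two molecules: partner A is `[CH2:3]=[CH:1][CH:9]=[CH2:4]`, which bears C1, C3, C4 and C9, and partner B is `CC(C)[CH:8]=[O:5]`, which bears O5 and C8. The drawn structures say this much. C3-C8 forms and C4-O5 forms, and a six-membered ring with one oxygen atom closes. C3-C1 drops to a single bond, as does C9-C4 and as does C8-O5, while C1-C9 rises to a double bond. An isopropyl group stands on C8.

From there the forecaster reasoned toward a barrier. It reasoned that an aliphatic aldehyde and an unsubstituted four-carbon partner should be a poor electronic match. The forecaster thought that the isopropyl group would do nothing to help, so the barrier should lie above that of an activated carbonyl compound. On the geometry, the forecaster argued that C8 would be the electrophilic end and C3 the nucleophilic end, so that the carbon-carbon contact should be the tighter one. The forecaster pictured the oxygen as carrying charge during the approach, and it reasoned that the carbon-oxygen contact would therefore stay wider at the saddle point. Weighing the overall degree of bond making, the forecaster judged that the transition state should be central.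

What has to be known before anything else? Whether there is one saddle point between the two sides, and what it looks like. In the calculation, the path runs in one stage, and the reacting atoms form a ring of six atoms in the endo arrangement, with a single imaginary frequency of 547i cm-1. How close has C3 come to C8 there? The optimised structure has a C3-C8 distance of 2.06 Å at the transition state. The forecast of 2.05 Å for C3-C8 is 0.01 Å shorter than the calculated value and counts as a hit. And the other new contact? Here the same structure shows a C4-O5 distance of 2.01 Å. On that distance, the forecast of 2.55 Å for C4-O5 is 0.54 Å longer than the calculated value.

Lengths alone do not say how much bonding there is, and for that a convention is needed: the charges are IAO charges and the bond orders are of Wiberg's kind, in the IAO basis, at B3LYP-D3(BJ)/def2-SVP. By this measure C3-C8 has made 47% of its change in bond order at the transition state, and C4-O5 has made 38% of its change in bond order. For the pair as a whole, the two forming bonds have made 42% of their change in bond order on average. The analysis also assigns a synchronicity of 0.90 at the transition state. Where on the way from reactants to product does the saddle point then stand? The blind forecast that the transition state would be central holds: the saddle point is central.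

Does charge pass between the two molecules? It does: partner A has given up 0.17 e of charge at the transition state, and partner B has taken up 0.17 e of charge at the transition state.

What remains is the height of the climb, and an energy needs its convention stated: energies are given in electronic energy at ωB97X-D/def2-TZVP//B3LYP-D3(BJ)/def2-SVP in the gas phase, unless something else is named, and a barrier is counted from the separated molecules. What does it cost to bend each molecule into the shape it has at the saddle point? At the level of the geometry, the 26.5 kcal/mol of electronic energy to distort partner A, the 15.7 kcal/mol of electronic energy to distort partner B and the electronic interaction energy of -20.5 kcal/mol between them add up to the barrier of 21.7 kcal/mol in electronic energy above the separated molecules at B3LYP-D3(BJ)/def2-SVP in the gas phase. What does the reaction return once the ring is closed? The computed answer is a reaction energy of -25.5 kcal/mol in electronic energy between the separate, relaxed molecules of the two sides at ωB97X-D/def2-TZVP//B3LYP-D3(BJ)/def2-SVP in the gas phase. With the energy refined on the same geometry, the saddle point stands at a barrier of 27.9 kcal/mol in electronic energy above the separated molecules at ωB97X-D/def2-TZVP//B3LYP-D3(BJ)/def2-SVP in the gas phase. Against this number, the blind forecast of 25.5 kcal/mol for the barrier in electronic energy above the separated molecules at ωB97X-D/def2-TZVP//B3LYP-D3(BJ)/def2-SVP in the gas phase lies 2.4 kcal/mol under the calculated value.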